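The forecaster thought at once of a cyclic arrangement of atoms on seeing these structures. The step as drawn is `[C@H:5]1(Cc2ccoc2)[C@@H:4]([C@@H]([C@H](C[C@H]2[C@@H](O2)[C@H]([C@H](C)O)C)CO1)O)[O:9][C:3](=[O:7])C>>C[C:3](=[O:9])[OH:7].[C@@H]1([C@@H](O1)C[C@H]1[C@@H](O)[CH:4]=[C:5](Cc2ccoc2)OC1)[C@H]([C@H](C)O)C`. As drawn, the step is a loss of acetic acid from an acetate. The reactant holds a six-membered ring with one oxygen in it. The acetate group is bonded to C4 through O9, C3 is its carbonyl carbon and O7 is its carbonyl oxygen. C5 carries H5 and the ring oxygen. In the drawn change, O7-H5 forms, O9-C4 breaks and C5-H5 breaks; C3-O7 falls to a single bond, C3-O9 becomes a double bond and C4-C5 becomes double.

The forecaster reasoned that O7 would reach back to take H5 from C5 during the loss of O9 from C4. This step should be strongly asynchronous in the gas phase with no catalyst. The forecaster pictured O9-C4 stretching well ahead of the proton transfer. It expected an ion-pair-like transition state with an acetate-like fragment and cationic character on C4. The forecaster argued that a secondary C4 would help compared with a primary ester. It reasoned that the hydroxyl-bearing ring carbon and C5 would both withdraw electron density and make positive charge on C4 less comfortable. The forecaster thought the ring oxygen on C5 would give partial compensation by slightly weakening C5-H5. It judged that the ring would need some flattening to bring H5 and the ester oxygen into a workable angle. A weak contact from the neighbouring hydroxyl to the ester might stabilize the reactant and add a little to the barrier. The forecaster concluded that the barrier would lie near that of ordinary secondary acetates or slightly above. It expected O9-C4 at the saddle point to be heavily stretched. The forecaster expected C5-H5 to be only moderately stretched, with the proton in transfer.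

The origin of the energies and coordinates is OrbMol v2, a neural network potential. The potential aims to copy ωB97M-V/def2-TZVPD. A small network taught on like steps at the potential's target DFT level corrected the electronic energies. Gas-phase electronic energy is meant, measured from the starting minimum. For this step the computation gives an activation barrier of 49.6 kcal/mol. The blind guess of 47.0 kcal/mol for the barrier proved 2.6 kcal/mol too low. The overall step comes with a reaction energy of -2.6 kcal/mol from the first minimum to the last, with the products together as one complex. A single initial conformer stands behind the barrier.

The Wiberg bond orders stem from GFN2-xTB. The saddle point has O7-H5 with a bond order of 0.24 at the transition state and C5-H5 with a bond order of 0.54. Around C3 it has C3-O7 with a bond order of 1.47 and C3-O9 with a bond order of 1.43. The same structure also has C4-C5 with a bond order of 1.30 and O9-C4 with a bond order of 0.24.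

Now the distances. The computed saddle point shows O7-H5 of length 1.48 Å at the transition state, set beside O7-H5 at 0.98 Å at the path's product end. For the breaking carbon-oxygen bond, the reactant has O9-C4 of length 1.45 Å at the reactant end, and the saddle point has an O9-C4 length of 2.12 Å at the saddle. The forecast of 2.15 Å for O9-C4 was 0.03 Å too long. For the breaking bond to hydrogen, the reactant has C5-H5 of length 1.09 Å at the reactant end, and the saddle point has C5-H5 at 1.23 Å in the transition structure. The guess of 1.30 Å for C5-H5 turned out 0.07 Å too long. Zero-point energy is missing from the electronic energies, while a hydrogen moves in this step. The drawing leaves out a hydrogen bond from a hydroxyl hydrogen to O9, present at the transition state and at the end.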